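The bonds to be made and broken in `C/[N:7]=[C:8](\C)[O:3][C:9](=O)c1ccoc1>>C[N:7]([C:8](C)=[O:3])[C:9](=O)c1ccoc1` are N7-C9, which forms, and O3-C9, which breaks. The step drawn here, read from left to right, is a Mumm rearrangement. The reactant has an open-chain core in which O3 links two carbon centres, C8 and C9. C8 carries a methyl group, a double bond to N7 and a single bond to O3. N7 carries a methyl group as its only substituent beyond C8. C9 is a carbonyl carbon: besides O3 it bears its own carbonyl oxygen and a furan ring, a five-membered ring joined to C9 through a ring carbon that is one atom removed from the ring oxygen. C9 exchanges O3 for N7 as its partner. C8-O3 rises to a double bond and C8-N7 drops to a single bond, and C8 becomes the carbonyl carbon of an acetyl group. The product is an imide: N7 bears its methyl group, the acetyl group and the furan-bearing carbonyl group at C9. One level throughout, B3LYP-D3(BJ)/def2-SVP, gas phase, geometries and harmonic frequencies included; in this class one molecule passes through the saddle point; each barrier is taken from the reactant at its lowest located minimum. To the electronic barrier is added the change in zero-point energy, the energy that a molecule's vibrations keep even at absolute zero. A correction of -1.2 kcal/mol leads from this step's barrier of 21.7 kcal/mol in electronic energy to 20.5 kcal/mol with zero-point energy. The class is counted over 155 steps: their median correction is -0.8 kcal/mol, and four in five of them fall between -1.1 kcal/mol and -0.6 kcal/mol; the step told here lies under that range. An estimate for a further step of the class: its electronic barrier with 0.8 kcal/mol taken off, give or take 0.3 kcal/mol; at least four counted steps in five bear that out. The rule's answer for this step is 20.9 kcal/mol, the calculated barrier 20.5 kcal/mol; they part by 0.4 kcal/mol: outside the margin.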